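In `CC(C)/[CH:3]=[S+:7]/[O-:8]`, C3 carries an isopropyl group and one hydrogen and is doubly bonded to S7, and S7 carries O8 with its formal negative charge. The formal positive charge stands on S7. In `CC[C:5]#[C:1]C`, the triple bond joins C1, which carries a methyl group, to C5, which carries an ethyl group. Neither alkyne carbon bears anything but an alkyl group. The reaction as drawn is `CC(C)/[CH:3]=[S+:7]/[O-:8].CC[C:5]#[C:1]C>>CC[C:5]1=[C:1](C)[O:8][S:7][C@H:3]1C(C)C`. The step drawn here, read from left to right, is a 1,3-dipolar cycloaddition of a sulfine (a thiocarbonyl oxide) to an alkyne. Two bonds form, C3-C5 and O8-C1. C3-S7 drops to a single bond, and C5-C1 is drawn double in the product. The product ring has five atoms, with sulfur and oxygen as neighbours.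

How high should the climb be from these structures? The forecaster reasoned that an alkyne with only alkyl groups would be a sluggish partner. The forecaster judged the sulfine to be fairly stable and of no special reactivity. The linear alkyne carbons would also pay a distortion penalty as they bend toward the ring. A barrier above that of a cycloaddition with an activated partner was expected from these points. For the energy of the whole step, the forecaster expected a clearly favourable change, since pi bonds would give way to two new sigma bonds. The forecaster assumed that the new ring would carry no penalty of its own. It reasoned that the weak sulfur-oxygen single bond and the lost stabilisation of the dipole would keep the release moderate.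

What follows is electronic energy at ωB97M-V/def2-TZVP on geometries from B3LYP-D3(BJ)/def2-SVP in the gas phase wherever nothing else is named, with each barrier counted from the separated molecules. The saddle point lies at a 22.5 kcal/mol barrier in electronic energy above the separated molecules at ωB97M-V/def2-TZVP//B3LYP-D3(BJ)/def2-SVP in the gas phase. The blind forecast of 25.0 kcal/mol for the barrier in electronic energy above the separated molecules at ωB97M-V/def2-TZVP//B3LYP-D3(BJ)/def2-SVP in the gas phase lies 2.5 kcal/mol over the calculated value.

How far does this number move between methods? Keeping the structures of the saddle point and of the minima on both sides as B3LYP-D3(BJ)/def2-SVP gave them, the barrier in electronic energy above the separated molecules in the gas phase is 12.1 kcal/mol at B3LYP-D3(BJ)/def2-SVP, 21.6 kcal/mol at B3LYP/6-31G(d), 17.2 kcal/mol at M06-2X/6-311+G(d,p), 12.0 kcal/mol at PBE0-D3(BJ)/def2-SVP and 22.5 kcal/mol at ωB97M-V/def2-TZVP. Taking the first comparison, in electronic energy in the gas phase, the change from B3LYP-D3(BJ)/def2-SVP to B3LYP/6-31G(d)//B3LYP-D3(BJ)/def2-SVP raises the barrier, counted from the separated molecules, by 9.5 kcal/mol. Next, in electronic energy in the gas phase, the change from B3LYP-D3(BJ)/def2-SVP to M06-2X/6-311+G(d,p)//B3LYP-D3(BJ)/def2-SVP raises the barrier, counted from the separated molecules, by 5.1 kcal/mol. The third comparison is this: in electronic energy in the gas phase, the change from B3LYP-D3(BJ)/def2-SVP to PBE0-D3(BJ)/def2-SVP//B3LYP-D3(BJ)/def2-SVP moves the barrier, counted from the separated molecules, by 0.1 kcal/mol, which counts as about the same.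

The path leads on to the ring. The step ends with a reaction energy in electronic energy between the minima at the two ends of the path at ωB97M-V/def2-TZVP//B3LYP-D3(BJ)/def2-SVP in the gas phase that comes to -45.2 kcal/mol. The same minima carry a reaction energy in electronic energy between the minima at the two ends of the path at B3LYP-D3(BJ)/def2-SVP in the gas phase that comes to -54.1 kcal/mol. The step also has a reaction energy in electronic energy between the separate, relaxed molecules of the two sides at ωB97M-V/def2-TZVP//B3LYP-D3(BJ)/def2-SVP in the gas phase that comes to -52.3 kcal/mol. The blind forecast of -30.0 kcal/mol for the reaction energy in electronic energy between the separate, relaxed molecules of the two sides at ωB97M-V/def2-TZVP//B3LYP-D3(BJ)/def2-SVP in the gas phase lies 22.3 kcal/mol over the calculated value.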